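Which bonds have to be made and broken in `[CH:6]#[N+:5][S-:8].FC(F)(F)[C:7]#[N:1]>>FC(F)(F)[c:7]1[s:8][n:5][cH:6][n:1]1`?

As drawn, from left to right, this step is a 1,3-dipolar cycloaddition of a nitrile sulfide to a cyano group.

Two bonds have to be made: C6-N1 and S8-C7. No bond on the drawing comes apart entirely. C6-N5 and N1-C7 are each triple on the reactant side, and each is a double bond on the product side when the ring is written with alternating bonds. Now take the molecules in turn. The nitrile sulfide `[CH:6]#[N+:5][S-:8]` is a chain of three heavy atoms, C6, N5 and S8, with a formal positive charge on N5 and a formal negative charge on S8. Its C6 carries one hydrogen. In its partner, `[N:1]#[C:7]C(F)(F)F`, the cyano group is the triple bond between C7 and N1, and C7 carries the trifluoromethyl group. The product, `FC(F)(F)[c:7]1[n:1][cH:6][n:5][s:8]1`, is one neutral molecule with a five-membered ring, its atoms in the order S8, N5, C6, N1, C7, and N5 and S8 carry no formal charge there.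

Energies, geometries and harmonic frequencies alike come from B3LYP-D3(BJ)/def2-SVP, gas phase; the two reaction energies told here are taken between the separate, relaxed molecules of the two sides, as the product side's energy less the reactant side's; the class is one in which two molecules become one; 298.15 K, every species an ideal gas at 1 atm. For this step the calculation gives a reaction energy of -61.6 kcal/mol in electronic energy and of -45.9 kcal/mol in free energy: its correction is +15.7 kcal/mol. The entropy term alone comes to +12.4 kcal/mol: the product is one molecule where two moved and turned freely, and that motion is now vibration; zero-point energy and thermal enthalpy make up the other +3.3 kcal/mol of the correction. Over 22,021 computed steps of every class in which two molecules become one (up to 28 non-hydrogen atoms), the correction has a median of +18.1 kcal/mol, and four in five lie between +16.1 kcal/mol and +19.7 kcal/mol; so a step of no known class is estimated by its electronic reaction energy plus 18.1 kcal/mol, with 2.0 kcal/mol as the margin. The margin is too narrow for some kinds of joining, though, whose correction is only about 15 kcal/mol. Narrowed to this class (61 counted steps) the median correction is +17.4 kcal/mol and four in five fall between +16.4 kcal/mol and +18.3 kcal/mol; the step told here stands under that range. The reaction energy in free energy of a further step of this class is estimated by its electronic reaction energy plus 17.4 kcal/mol, the margin being 1.0 kcal/mol (how far that range reaches from its median); a margin here is on the correction alone, not on the reaction energy's own accuracy. On this step the coarser rule gives -43.5 kcal/mol against -45.9 kcal/mol computed: 2.4 kcal/mol apart, outside the coarser rule's margin of 2.0 kcal/mol. By the class's rule the estimate is -61.6 kcal/mol plus 17.4 kcal/mol, or -44.2 kcal/mol: a gap of 1.7 kcal/mol to the computed -45.9 kcal/mol, outside that rule's margin of 1.0 kcal/mol; on this step the class's rule is the closer of the two.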